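`C[C:9]#[N+:3][O-:8].COC(=O)[C:4](Cl)=[CH2:2]`

Two bonds have to be made here: C9-C2 forms and O8-C4 forms. That is all the drawing demands in the way of new links, and it is worth checking against the structures before asking anything else. The first partner is `C[C:9]#[N+:3][O-:8]`, a chain in which a methyl group sits on C9, C9 is drawn triply bonded to N3, and N3 carries the formal positive charge while O8 carries the negative one. The second partner is `COC(=O)[C:4](Cl)=[CH2:2]`, an alkene whose C4 bears both a chlorine atom and the methyl ester group, and whose C2 is a plain methylene end. The product is `COC(=O)[C@@:4]1(Cl)[O:8][N:3]=[C:9](C)[CH2:2]1`, a ring of five atoms as drawn. In it C9-N3 drops to a double bond and C2-C4 drops to a single bond. The reacting atoms at the saddle point likewise form a ring of five atoms, with the ester carbonyl group s-cis to the reacting C2-C4 double bond.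

What has to be known, then? Where do the atoms stand, and what is the energy, at the start of the stretch in which the bonds change? How high is the barrier, and where on the path does the transition state lie? Do the two new bonds change as a pair, or one and then the other? And where does everything stand at the end of the stretch?

None of these can be answered until the conventions are fixed. On the energies: barriers are counted from the complex of the two partners; unless something else is named they are given in electronic energy, in the gas phase, at B3LYP-D3(BJ)/def2-SVP. On the bookkeeping of bonds: the charges are IAO charges and the bond orders are of Wiberg's kind, in the IAO basis.

Begin at the reactant end and look at the two gaps that must close, carbon to carbon and oxygen to carbon. In the calculation, at 3% of the stretch of the path in which the bonds change the electronic energy at B3LYP-D3(BJ)/def2-SVP in the gas phase is 8.5 kcal/mol above the complex of the two partners, with C9-C2 at 2.49 Å (bond order 0.08), O8-C4 at 2.66 Å (0.04).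

The next thing to ask about is the top of the path. The computed profile has a barrier of 13.9 kcal/mol in electronic energy above the complex of the two partners at B3LYP-D3(BJ)/def2-SVP in the gas phase. A sceptic wants a second opinion on the same geometry, and the check yields a barrier of 16.7 kcal/mol in electronic energy above the complex of the two partners at ωB97M-V/def2-TZVP//B3LYP-D3(BJ)/def2-SVP in the gas phase. As for its place, the transition state lies at 27% of the stretch of the path in which the bonds change.

Now the question of sequence, which the drawn arrows leave open. Followed bond by bond, along the path C9-C2 changes before O8-C4.

What remains is the product end. The things to look at there are the same two distances and bond orders, now inside the closed ring, and the energy that goes with them. The optimised path shows that at 100% of the stretch of the path in which the bonds change the electronic energy at B3LYP-D3(BJ)/def2-SVP in the gas phase is 30.5 kcal/mol below the complex of the two partners, with C9-C2 at 1.51 Å (bond order 0.99), O8-C4 at 1.50 Å (0.90).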